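Look at the drawing and read off which groups sit on or next to the reacting atoms: `O=[C:1]1[CH2:2][C@:8](c2ccc(Br)cc2)(C(F)(F)F)[O:4]1>>O=[C:1]=[O:4].FC(F)(F)[C:8](c1ccc(Br)cc1)=[CH2:2]`. As drawn, from left to right, this step is a loss of carbon dioxide from a beta-lactone ([2+2] cycloreversion to an alkene).

What do you find on the left? One molecule, a beta-lactone, and its ring has four members. Walk round it once and you meet C1, C2, C8 and O4, with O4 closing back onto C1. C1 is the carbonyl carbon of the lactone: it bears a doubly bonded oxygen outside the ring, and O4 is its ester oxygen. C2 is a methylene group with two hydrogens. What sits on C8? Two groups outside the ring, a trifluoromethyl group and a phenyl ring with bromine para to the point of attachment. C8 carries no hydrogen, its four neighbours all differ, and it is drawn with a defined configuration.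

And on the right? Two separate molecules. One is carbon dioxide, with C1 bonded to O4 and to the former carbonyl oxygen. The other is an alkene, with C2 as its methylene end and C8 as the carbon bearing the two groups just named; C8 is drawn there with three neighbours and no configuration mark.

Which bonds are gone? C2-C1 breaks, and C8-O4 breaks. Which bonds are new? None joins atoms that were apart in the lactone: C2-C8 rises to a double bond, and O4-C1 rises to a double bond.

Each reaction energy is taken between the separate, relaxed molecules of the two sides; the energies are electronic, in the gas phase; the two levels differ in how the energy is computed, not in the structures: the geometries are those of B3LYP-D3(BJ)/def2-SVP. This step's reaction energy reads -10.3 kcal/mol at B3LYP-D3(BJ)/def2-SVP and -16.8 kcal/mol at B3LYP-D3(BJ)/def2-TZVP; the shift is -6.5 kcal/mol. Among the 172 steps counted for this class, shifts run from -6.7 kcal/mol to -5.1 kcal/mol in eight cases of ten, with a median of -6.0 kcal/mol; this step is among those counted and lies inside that span. On a further step of the class, the reaction energy at B3LYP-D3(BJ)/def2-TZVP is estimated as the one at B3LYP-D3(BJ)/def2-SVP less 6.0 kcal/mol; 0.9 kcal/mol is the margin, as far as that span reaches from the median; what the margin covers is the shift's spread among the counted steps, not the error of either level. For this step the rule yields -10.3 kcal/mol less 6.0 kcal/mol, that is -16.3 kcal/mol, where B3LYP-D3(BJ)/def2-TZVP gives -16.8 kcal/mol; the two values lie 0.5 kcal/mol apart, inside the margin.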